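Look at the reaction as drawn, and start with the groups at the reacting atoms: `CC(C)[C@H]1[C@H]([N+](=O)[O-])[C@@H:7]2[CH:9]=[N:5][C@@:8]1(C)[N:6]=[N:3]2>>CC(C)[C@H]1[C@H]([N+](=O)[O-])[CH:7]=[CH:9][N:5]=[C:8]1C.[N:3]#[N:6]`. The step drawn here, read from left to right, is a retro-Diels-Alder loss of dinitrogen from the bicyclic adduct of an azine and an alkene. In the reactant, C7 bears one hydrogen, and its ring neighbour is the carbon with the nitro group. C8 bears a methyl group, and its ring neighbour is the carbon with the isopropyl group. Those two ring carbons are bonded to each other and form one of three two-atom bridges between C7 and C8. What are the other two bridges? One is C9 and N5, joined by a double bond, with C9 on C7 and N5 on C8; C9 bears one hydrogen. The other is N3 and N6, also joined by a double bond, with N3 on C7 and N6 on C8.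

Which bonds have to break? Two of them: C8-N6 breaks and N3-C7 breaks. The pair N3 and N6 leaves as dinitrogen, and N6-N3 is now a triple bond. What happens in the remaining bridge? C9-N5 drops to a single bond, C7-C9 rises to a double bond, and C8-N5 rises to a double bond. In the six-membered ring of the product, `C[C:8]1=[N:5][CH:9]=[CH:7][C@@H]([N+](=O)[O-])[C@@H]1C(C)C`, C7 carries its hydrogen and C8 its methyl group, each now with three neighbours.

Gas phase, electronic energies, barriers from the reactant at its lowest located minimum; the geometries come from B3LYP-D3(BJ)/def2-SVP. The barrier of this step: 8.5 kcal/mol at M06-2X/def2-TZVP; 9.9 kcal/mol at ωB97M-V/def2-TZVP; the move, +1.4 kcal/mol. Its class, 376 steps computed alike, has a median of +1.3 kcal/mol for that change, with eight of ten from +1.2 kcal/mol to +1.5 kcal/mol: this step lies inside that span. The barrier at ωB97M-V/def2-TZVP of a next step computed alike is estimated by its barrier at M06-2X/def2-TZVP with the class's median added, give or take 0.2 kcal/mol: the sum lay that near in eight of ten or more of the steps counted. This step's own barriers, 8.5 kcal/mol at M06-2X/def2-TZVP and 9.9 kcal/mol at ωB97M-V/def2-TZVP, differ by 1.4 kcal/mol; the class's median added gives a sum of 9.8 kcal/mol, 0.1 kcal/mol away: within the allowance. This step is itself among the 376 steps counted.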